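The nitrone `[CH2:2]=[N+:5]([O-:6])C1CC1` has a cyclopropyl group on its nitrogen N5, and that nitrogen also bears the oxygen O6 and the methylene carbon C2. The formal charges as drawn are plus on N5 and minus on O6. The nitrile `CN(C)C(=O)[C:4]#[N:9]` has a dimethylamide group joined through its carbonyl carbon to C4, the carbon end of the triple bond, and N9 is the nitrogen end. The reaction as drawn is `C1CC1[N+:5](=[CH2:2])[O-:6].CN(C)C(=O)[C:4]#[N:9]>>CN(C)C(=O)[C:4]1=[N:9][CH2:2][N:5](C2CC2)[O:6]1`. As drawn, from left to right, this step is a 1,3-dipolar cycloaddition of a nitrone to a nitrile.

The product `CN(C)C(=O)[C:4]1=[N:9][CH2:2][N:5](C2CC2)[O:6]1` is one neutral molecule holding a five-membered ring, made up of C4, N9, C2, N5 and O6. Two bonds are new on the product side: C2-N9 forms between the methylene carbon and the nitrile nitrogen, and O6-C4 forms between the nitrone oxygen and the nitrile carbon. As drawn, no atom leaves its partner. The double bond C2-N5 drops to a single bond, and the triple bond N9-C4 drops to a double bond. In the ring, C2 carries two hydrogens and stands between the two nitrogens, while C4 bears the carbonyl carbon of the amide and is bonded to both O6 and N9.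

Each reaction energy is taken between the separate, relaxed molecules of the two sides; the comparison is of electronic energies in the gas phase; both levels are run on one set of geometries, from B3LYP-D3(BJ)/def2-SVP. This step's reaction energy reads -25.9 kcal/mol at M06-2X/def2-TZVP and -28.0 kcal/mol at ωB97M-V/def2-TZVP: a shift of -2.1 kcal/mol. Within the class, over 67 counted steps, the shift has its median at -1.9 kcal/mol; -2.5 kcal/mol to -1.3 kcal/mol holds eight of ten; this step is among those counted and lies inside that span. With a further step of this class in hand, its reaction energy at M06-2X/def2-TZVP less 1.9 kcal/mol stands for the one at ωB97M-V/def2-TZVP, with a margin of 0.6 kcal/mol, as far as that span reaches from the median; the margin is on the shift between the two levels alone, not on how accurate either level is. This step by the rule: -25.9 kcal/mol less 1.9 kcal/mol comes to -27.8 kcal/mol; the value computed at ωB97M-V/def2-TZVP is -28.0 kcal/mol; the difference, 0.2 kcal/mol, is inside the margin.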